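Study note on one step, drawn as `[CH:1]#[N+:4][S-:6].C[C:3](C)=[CH:5]c1cccc(F)c1>>C[C:3]1(C)[S:6][N:4]=[CH:1][C@@H:5]1c1cccc(F)c1`.

The forecaster's first thought on seeing the two structures: the carbon end and the sulfur end of the three-atom chain should both reach for the alkene at a single saddle point.

As drawn, from left to right, this step is a 1,3-dipolar cycloaddition of a nitrile sulfide to an alkene. Partner A is `[CH:1]#[N+:4][S-:6]`, which bears C1, N4 and S6, and partner B is `C[C:3](C)=[CH:5]c1cccc(F)c1`, which bears C3 and C5.

Reading the drawing comes next. The chain in partner A runs C1, N4, S6, with a formal plus on N4 and a formal minus on S6. Partner B has its double bond between C3 and C5. C3 carries two methyl groups. C5 carries one hydrogen and the fluorophenyl ring, with the fluorine meta to the alkene. Two bonds form, C1-C5 and S6-C3. C5-C3 drops to a single bond. C1-N4 is drawn triple in partner A and double in the product. The product is a five-membered ring of sulfur, nitrogen and three carbons. In it S6 sits between C3 and N4, and C1 keeps its hydrogen.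

The forecaster reasoned that the benzylic position at C5 could spread any partial radical or cationic character into the ring. The forecaster expected C1 to bond tightly to C5 at the saddle point for that reason, but the reasoning is mistaken, as benzylic stabilisation at C5 would by itself favour bonding first at C3. The sulfur side was expected to look different. The two methyl groups on C3 should hinder the approach of the large, soft sulfur. A sulfur-carbon bond should also be long and weak compared with a carbon-carbon bond, and the larger covalent radius of sulfur should add to that. So the forecaster expected S6-C3 to stay longer than C1-C5 at the saddle point.

For the look of the saddle point, the forecaster reasoned that a strongly exothermic step with a small orbital gap would come early on the path. The forecaster judged that the methyl groups on C3 and the lost conjugation of the styrene-like system would push the barrier above that of a bare alkene. From that it guessed one figure for the climb above the complex of the two partners.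

Now the calculation. The level is ωB97M-V/def2-TZVP//B3LYP-D3(BJ)/def2-SVP in the gas phase and the energies are given in electronic energy with zero-point energy, unless something else is named; a barrier is counted from the complex of the two partners. The path runs in one stage. Across the whole step the calculation has a reaction energy of -41.6 kcal/mol in electronic energy with zero-point energy between the minima at the two ends of the path at ωB97M-V/def2-TZVP//B3LYP-D3(BJ)/def2-SVP in the gas phase.

How high is the climb? The saddle point sits at the top of a barrier in electronic energy with zero-point energy above the complex of the two partners at ωB97M-V/def2-TZVP//B3LYP-D3(BJ)/def2-SVP in the gas phase that comes to 16.5 kcal/mol. The blind forecast of 14.0 kcal/mol for the barrier in electronic energy with zero-point energy above the complex of the two partners at ωB97M-V/def2-TZVP//B3LYP-D3(BJ)/def2-SVP in the gas phase came out 2.5 kcal/mol too low.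

What does that saddle point look like in its lengths? The optimised structure shows C1-C5 measuring 2.20 Å at the transition state. The forecast of 2.20 Å for C1-C5 came out exactly right, which counts as a hit. The sulfur side of the same structure has S6-C3 measuring 2.86 Å. The forecast of 2.60 Å for S6-C3 came out 0.26 Å too short. For scale, the other end of the path has C1-C5 measuring 1.52 Å at the product end of the path and S6-C3 measuring 1.88 Å.

Charges are IAO charges and bond orders are Wiberg bond orders in the IAO basis, at B3LYP-D3(BJ)/def2-SVP. Charge comes next. Partner B has given up 0.04 e of charge at the transition state, and partner A has taken up 0.04 e of charge at the transition state.

How far have the bonds come? The forming bonds carry a C1-C5 bond order of 0.29 at the transition state and an S6-C3 bond order of 0.22. The bonds drawn as multiple in the partners show a C1-N4 bond order of 2.24 and a C5-C3 bond order of 1.54. C1-C5 stands at 30% of its change in bond order, and S6-C3 stands at 23% of its change in bond order. The two forming bonds have made 27% of their change in bond order on average, and the structure has a synchronicity of 0.88 at the transition state. The blind forecast that the transition state would be early holds: the transition state is early.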